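What a forecaster had in front of it was the drawing of the step and the list of bonds that change; what it lacked was every number of the calculation. The step as drawn is `C[c:1]1[n:6][n:7][cH:10][n:4][n:2]1.C1CC1[CH:5]=[CH2:8]>>C[C@:1]12[N:6]=[N:7][C@H:10]([N:4]=[N:2]1)[C@H:5](C1CC1)[CH2:8]2`. The step drawn here, read from left to right, is a Diels-Alder reaction of an azine with an alkene. Partner A is `C[c:1]1[n:6][n:7][cH:10][n:4][n:2]1`, which bears C1, N2, N4, N6, N7 and C10, and partner B is `[CH2:8]=[CH:5]C1CC1`, which bears C5 and C8.

Partner A is a six-membered ring of four nitrogen atoms and two carbons. C1 carries the methyl group and C10 a hydrogen. In partner B, C5 carries the cyclopropyl ring and C8 is the methylene end of the alkene. Two bonds form, C1-C8 and C10-C5, the double bond C8-C5 becomes a single bond, and in the drawn product N2-N4 and N6-N7 are double bonds.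

The forecaster reasoned that the unsubstituted carbon C8 would carry the larger coefficient in the highest occupied orbital of partner B and would be the more nucleophilic end. It thought that the methyl group would make C1 slightly less electrophilic than C10, which would pull the other way. The forecaster judged the polarization of the alkene to be the stronger effect, so it expected C1-C8 to be the shorter of the two new bonds and C10-C5 the longer. The forecaster concluded that the transition state would be early. For the barrier, it reasoned that partner A with its single methyl group would be a weaker diene than an unsubstituted or acceptor-bearing one. It expected the alkene of partner B to be only moderately activated, but the pairing of the two should still be favourable. The forecaster reasoned that the entropic cost would also enter a free-energy barrier counted from the complex of the two partners.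

Now the calculation. The level is M06-2X/def2-TZVP//B3LYP-D3(BJ)/def2-SVP in the gas phase and the energies are given in free energy (low modes after Grimme, 1 atm), unless something else is named; a barrier is counted from the complex of the two partners. The path has a single stage. The electronic energy of the climb divides into three terms. The 20.8 kcal/mol of electronic energy to distort partner A, the 10.1 kcal/mol of electronic energy to distort partner B and the electronic interaction energy of -21.8 kcal/mol between them add up to the barrier of 9.1 kcal/mol in electronic energy above the separated molecules at B3LYP-D3(BJ)/def2-SVP in the gas phase. Of the two distortions, the electronic distortion energy of partner A at B3LYP-D3(BJ)/def2-SVP in the gas phase, 20.8 kcal/mol, is larger than that of partner B, 10.1 kcal/mol. For the step itself the calculation gives a barrier in free energy (low modes after Grimme, 1 atm) above the complex of the two partners at M06-2X/def2-TZVP//B3LYP-D3(BJ)/def2-SVP in the gas phase that comes to 21.2 kcal/mol. The blind forecast of 23.5 kcal/mol for the barrier in free energy (low modes after Grimme, 1 atm) above the complex of the two partners at M06-2X/def2-TZVP//B3LYP-D3(BJ)/def2-SVP in the gas phase came out 2.3 kcal/mol too high. Across the whole step there is a reaction energy of -11.6 kcal/mol in free energy (low modes after Grimme, 1 atm) between the minima at the two ends of the path at M06-2X/def2-TZVP//B3LYP-D3(BJ)/def2-SVP in the gas phase.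

The geometry of the saddle point comes next. The optimised structure has C1-C8 at 2.10 Å at the transition state. The forecast of 2.22 Å for C1-C8 came out 0.12 Å too long, which counts as a hit. The other new bond comes out as C10-C5 at 2.18 Å. The forecast of 2.38 Å for C10-C5 came out 0.20 Å too long. For comparison, the calculation has C1-C8 at 1.56 Å at the product end of the path and C10-C5 at 1.56 Å.

What remains is the electronic picture of the saddle point. Charges are IAO charges and bond orders are Wiberg bond orders in the IAO basis, at B3LYP-D3(BJ)/def2-SVP. Between the frontier orbitals of the partners, the gap from the HOMO of partner B to the LUMO of partner A at B3LYP-D3(BJ)/def2-SVP, 3.6 eV, is smaller than the gap from the HOMO of partner A to the LUMO of partner B at B3LYP-D3(BJ)/def2-SVP, 6.9 eV. Across the contact, partner A has taken up 0.15 e of charge at the transition state and partner B has given up 0.15 e of charge at the transition state. The new bonds appear as C1-C8 with a bond order of 0.40 at the transition state and C10-C5 with a bond order of 0.34. Partner B contributes C8-C5 with a bond order of 1.47. The nitrogen pairs of the ring show N2-N4 with a bond order of 1.61 and N6-N7 with a bond order of 1.60. Around C1 the ring has C1-N2 with a bond order of 1.20 and C1-N6 with a bond order of 1.20. Around C10 it has N4-C10 with a bond order of 1.24 and N7-C10 with a bond order of 1.25. C1-C8 has covered 43% of the way to its product bond order, and C10-C5 has covered 37% of the way to its product bond order. On average the two forming bonds stand at 40% of their change in bond order. The blind forecast that the transition state would be early holds: this is an early transition state.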